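Only hydrogens and nitrogens sit on or next to the reacting atoms of this step: `N=[C:4]=[NH:3].N=[C:7]=[NH:5]>>N=[C:4]1[NH:3][C:7](=N)[NH:5]1`. What is called its class here: steps of two public data sets, computed anew, whose bonds form, break and change in order between the same elements and in the same pattern as this one's.

What are the two molecules? Both are the parent carbodiimide: one carbon flanked by two nitrogens through two cumulated double bonds, with one hydrogen on each nitrogen. No carbon substituent stands anywhere in the step, and the two molecules hold two carbons, four nitrogens and four hydrogens between them. In one molecule the central carbon is C4 and one of its nitrogens is N3, while the other nitrogen carries no label. In the other molecule the central carbon is C7 and one of its nitrogens is N5, and again the remaining nitrogen carries no label.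

Which atoms join? The new bonds run crosswise between the two molecules. N3-C7 forms, and C4-N5 forms, each from a nitrogen of one molecule to the central carbon of the other. Two bonds form, and none breaks.

What becomes of the double bonds at these atoms? N3-C4 drops to a single bond, and N5-C7 drops to a single bond. The bonds from C4 and C7 to the unlabelled nitrogens are drawn as double bonds on both sides of the arrow.

What shape do the reacting atoms take at the saddle point? C4, N3, C7 and N5 form a ring of four atoms there.

What is new in the product? It holds a four-membered ring of alternating carbon and nitrogen atoms. C4 and C7 each now bear two ring nitrogens and an imino group outside the ring, and N3 and N5 each bear two ring carbons and one hydrogen.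

Counted from the separated molecules: electronic energies, gas phase, geometries from B3LYP-D3(BJ)/def2-SVP throughout. At M06-2X/def2-TZVP this step's barrier is 35.3 kcal/mol, at ωB97M-V/def2-TZVP 33.7 kcal/mol: a move by -1.6 kcal/mol. Eight of ten of the 31 steps of its class computed alike show a move between -1.6 kcal/mol and -0.9 kcal/mol, with a median of -1.2 kcal/mol: this step lies at the lower edge of that span. The barrier at M06-2X/def2-TZVP with the class's median added came within 0.4 kcal/mol of the barrier at ωB97M-V/def2-TZVP in eight of ten or more of these steps: allow for as much on a next step of the class. For this step too the sum came within the allowance: 34.1 kcal/mol, 0.4 kcal/mol from its barrier at ωB97M-V/def2-TZVP; without the median added the miss is 1.6 kcal/mol; this step is itself among the 31 steps counted.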